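Which bonds change in `[N-:4]=[N+:8]=[O:7].COC(OC)/[CH:2]=[CH:3]\C>>COC(OC)[C@H:2]1[N:4]=[N:8][O:7][C@H:3]1C`, and how much does its barrier depend on the kind of calculation?

Two bonds have to be made, O7-C3 and N4-C2, while O7-N8 drops to a single bond and C3-C2 drops to a single bond. As drawn, from left to right, this step is a 1,3-dipolar cycloaddition of nitrous oxide to an alkene. Look at the two molecules in turn. Nitrous oxide is a chain of three atoms, N4, N8 and O7, drawn with a double bond on each side of N8; N4 carries the formal negative charge and N8 the formal positive one. In the alkene, C2 and C3 are the two double-bond carbons, each with one hydrogen. C3, the partner of O7, bears a methyl group. C2, the partner of N4, bears a carbon with two methoxy groups and one hydrogen. The methyl group and that carbon stand cis across the double bond. The product is a neutral five-membered ring of C2, N4, N8, O7 and C3, in which C2 now bears N4, C3 now bears O7, and each of the two is a stereocentre.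

On geometries from B3LYP-D3(BJ)/def2-SVP throughout: electronic energies in the gas phase, with barriers from the separated molecules. This step's barrier reads 21.6 kcal/mol at B3LYP-D3(BJ)/def2-SVP and 26.9 kcal/mol at ωB97M-V/def2-TZVP, a move by +5.3 kcal/mol. In its class 284 steps are computed alike, median move +5.4 kcal/mol; between +4.5 kcal/mol and +6.1 kcal/mol fall eight of ten moves: this step lies inside that span. Take the barrier at B3LYP-D3(BJ)/def2-SVP of a next step computed alike and add the median of its class; the barrier at ωB97M-V/def2-TZVP should lie within 0.9 kcal/mol of that: among the steps counted the allowance covered eight of ten or more. This step's own barriers, 21.6 kcal/mol at B3LYP-D3(BJ)/def2-SVP and 26.9 kcal/mol at ωB97M-V/def2-TZVP, differ by 5.3 kcal/mol; adding the median gives 27.0 kcal/mol and leaves 0.1 kcal/mol: within the allowance. The 284 steps counted include this step.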